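Take the reaction as drawn, `O=[N+]([O-])c1cccc([C:4]([CH:5]=[C:10]=[O:2])=[O:9])c1.C[C:6]#[C:1]C>>C[c:6]1[o:9][c:4](-c2cccc([N+](=O)[O-])c2)[cH:5][c:10](=[O:2])[c:1]1C`, and start with what sits on or next to the reacting atoms. What does the larger partner carry? Begin at its aryl ring, which bears a nitro group in the meta position relative to the side chain. That ring is bonded to C4, a carbonyl carbon with O9 on it. C4 is bonded to C5, which carries one hydrogen, and C5 is double-bonded to C10, the ketene carbon, with O2 at the end of the chain. C5 therefore stands between a ketone carbonyl and a ketene, and the two oxygen-bearing carbons C4 and C10 flank it.

And the other partner? It is a small, symmetric alkyne. C6 and C1 are joined by the triple bond, and each carries one methyl group, with no other substituent on either carbon. The two ends are alike as drawn, and the labels simply tell you which end goes where.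

Now look at the product. It is a pyranone, with a six-membered ring that holds one oxygen atom. Walk round it: O9 is bonded to C4 and C6, C4 keeps the aryl ring, C5 keeps its hydrogen, C10 keeps O2 as the ring carbonyl, and C1 and C6 keep their methyl groups.

Which bonds have to be made to get there? Two: O9-C6 forms and C10-C1 forms. The oxygen of the ketone thus ends up on one alkyne carbon, and the ketene carbon ends up on the other. What happens to the bonds already present? O9-C4 drops to a single bond, and C5-C10 drops to a single bond. C4-C5 rises to a double bond, and C6-C1 drops from a triple bond to a double bond. No bond in the drawing breaks.

No structure was relaxed in a solvent: each number there rests on single points at the gas-phase geometries and is set against the gas phase; energies are electronic, at B3LYP-D3(BJ)/def2-SVP, the barrier counted from the complex of the two partners; 0.5 kcal/mol or less counts as about the same. For this step the calculation gives a barrier of 20.8 kcal/mol in the gas phase. Acetonitrile leaves the barrier unchanged to the tenth of a kcal/mol in the conductor-like model and lowers it by 0.2 kcal/mol in SMD: both count as about the same as in the gas phase. Toluene lowers the barrier by 0.1 kcal/mol in the conductor-like model and lowers it by 1.0 kcal/mol in SMD: the first counts as about the same as in the gas phase. Between the two solvents in the conductor-like model the barrier differs by 0.1 kcal/mol, which counts as about the same. The charges are IAO charges. The labelled atoms, as drawn, are O9, C4, C5, C10 and O2 of the ketene partner and C6 and C1 of the alkyne, and the bonds that change at them are O9-C6, C10-C1, C4-C5, O9-C4, C5-C10, C6-C1 and O2-C10. At the transition state the labelled atoms bear about as much charge, signs aside, as at the reactant end of the path. Of every 100 steps computed alike whose labelled atoms bear about as much charge, signs aside, at the transition state, acetonitrile in the conductor-like model lowers the barrier in 46, leaves it about the same in 36 and raises it in 18: this step is one of the 36 with about the same barrier; in SMD acetonitrile leaves this step's barrier about the same.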